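How high is the barrier when this azide adds to this alkyne, and how close are the reacting atoms at the transition state?

Let us begin with the drawn structures, because everything else rests on them: `OC[C@]1([C:2]#[CH:9])C=C[C@@H](S1)n1c(=O)[nH]c(=O)c(C)c1.c1c(OC)ccc([N:4]=[N+:5]=[N-:6])c1>>c1([nH]c(=O)n([C@H]2C=C[C@](CO)([c:2]3[n:6][n:5][n:4]([cH:9]3)-c3ccc(cc3)OC)S2)cc1C)=O`. Take the left side first. In the substrate, C2 and C9 are the two alkyne carbons, joined by a triple bond. C9 bears one hydrogen, and C2 is bonded to a carbon of a five-membered ring that contains sulfur. That ring carbon also bears the hydroxymethyl group. Across the sulfur, the next ring carbon carries a six-membered ring through one of its nitrogens. In the anisyl azide, N4 is bonded to the aromatic ring, N5 is the central nitrogen with the formal plus charge, and N6 is the terminal nitrogen with the formal minus charge.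

Now the right side. C9-N4 is a new bond and C2-N6 is a new bond. C9 keeps its hydrogen and N4 keeps the anisyl ring. The product holds a new five-membered ring.

In kind, the step is a cycloaddition of an azide to a terminal alkyne that gives the 1,4-triazole.

Before any calculation, we can follow a forecast made from the drawings. The forecaster was given the structures, the changing bonds, the method and the questions, but no number. The forecaster reasoned that the alkyne had no strong acceptor to activate it. It thought the groups near C2 would exert only a mild inductive pull. The forecaster argued that the azide and the alkyne would both have to bend, and that this bending would have to be paid for in the barrier. It also expected the barrier to include the loss of weak contacts between the two molecules, though some of these contacts might persist at the saddle point.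

The forecaster expected the two new bonds to differ in length at the transition state. It reasoned that the quaternary neighbour of C2 would hold N6 back. It expected C9 to come closer to N4 despite the aryl group on that nitrogen.

Let us turn to the calculation.

A neural network potential named OrbMol v2 gave both geometries and energies. The potential imitates ωB97M-V/def2-TZVPD. Energies and geometries both include a correction from a small network trained on similar steps at the potential's target DFT level.

The zero is the partners' complex, with gas-phase electronic energy.

The calculation finds a 24.3 kcal/mol barrier. Only one starting conformer and arrangement of the partners was followed.

The blind guess of 23.0 kcal/mol for the barrier turned out 1.3 kcal/mol too low.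

The same step has a -70.7 kcal/mol reaction energy between the two end minima.

Now the geometry, taken patiently. The finished ring offers a reference, with a C9-N4 distance of 1.35 Å at the product end and C2-N6 measuring 1.36 Å at the product end.

Charges and Wiberg bond orders are from GFN2-xTB.

The saddle point carries a bond order of 0.25 for C9-N4 at the transition state and a bond order of 0.24 for C2-N6. Inside the alkyne and the azide, its structure holds a bond order of 2.58 for C9-C2, a bond order of 1.46 for N4-N5 and a bond order of 2.07 for N5-N6.

That brings us to the distances you asked about. The computed structure shows C9-N4 of length 2.12 Å in the transition state.

The guess of 2.10 Å for C9-N4 was 0.02 Å too short.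

Next comes C2-N6 measuring 2.19 Å at the saddle point.

The forecast of 2.22 Å for C2-N6 lay 0.03 Å too long.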